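Two bonds are at issue in `CC(=O)OC[N+:1]([BH-:5](C)C)=[C:3](C)C>>CC(=O)OC[N:1]([B:5](C)C)[CH:3](C)C`: H5-C3 has to be made and B5-H5 has to be broken. As drawn, from left to right, this step is a hydride shift from boron to carbon in the Lewis adduct of a borane and an imine. The step starts from the Lewis adduct of the borane and the imine, and the B-N bond stays; the saddle point and the path are computed here for that adduct alone, in the gas phase.

The molecule on the left is overall neutral and carries two formal charges, plus on N1 and minus on B5. B5 is a four-bonded boron: it holds H5, two methyl groups and N1. N1 is an iminium-type nitrogen, joined to C3 by a double bond and to B5 by a single bond. Its third substituent is an acetoxymethyl arm, a methylene group that leads through an oxygen to an acetyl group. C3 is the imine carbon, with two methyl groups on it and no hydrogen. B5 and C3 are both bonded to N1, and H5 passes between these two neighbours of the same nitrogen.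

The molecule on the right carries no formal charges at all. In it the former H5 stands on C3, a four-bonded carbon that makes up an isopropyl group with its two methyl groups. C3-N1 drops to a single bond. B5 is now a three-bonded boron, and N1 is an amine-type nitrogen with three single bonds.

Geometries, harmonic frequencies and energies are all computed at B3LYP-D3(BJ)/def2-SVP in the gas phase; in this class one molecule becomes another; a reaction energy here is the product side's energy less the reactant side's, taken between the reactant and the product, each at its lowest located minimum. The electronic reaction energy of this step, -32.4 kcal/mol, becomes -30.8 kcal/mol with zero-point energy: the correction amounts to +1.6 kcal/mol. The correction is a change in zero-point energy, the energy that every vibration keeps even at absolute zero: no molecule is gained or lost here, so the correction reflects stiffer or softer vibrations, not more or fewer of them. Over 14,077 computed steps of every class in which one molecule becomes another (up to 26 non-hydrogen atoms), around a median of 0.0 kcal/mol, four in five of the corrections lie from -0.9 kcal/mol to +1.8 kcal/mol; a step of an unknown class can go by its electronic reaction energy alone, give or take 1.8 kcal/mol. In this one class 90 steps are counted: median correction +1.8 kcal/mol, four fifths of them between +1.1 kcal/mol and +2.8 kcal/mol; the step told here stands inside that range. For a further step of the class: add 1.8 kcal/mol to its electronic reaction energy to obtain the one with zero-point energy; margin 1.0 kcal/mol, as far as that range reaches from the median; a margin here is on the correction alone, not on the reaction energy's own accuracy. Here the rule by the count of molecules leaves -32.4 kcal/mol as it stands, and the calculation gives -30.8 kcal/mol: a gap of 1.6 kcal/mol, inside that rule's margin of 1.8 kcal/mol. With the class's median instead, -32.4 kcal/mol plus 1.8 kcal/mol makes -30.6 kcal/mol, 0.2 kcal/mol away from the computed -30.8 kcal/mol, inside the class's margin of 1.0 kcal/mol; of the two the class's rule lands nearer.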